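Let us put the reactant on the board, `O[C@H:8]1[CH2:1]N[C@H:5]1[CH:2]=[O:7]`, and read it as drawn. It is a four-membered ring made of C8, C1, the nitrogen and C5. C8 carries a hydroxyl group. C1 is a methylene carbon next to the nitrogen, and H1 is one of its hydrogens. C5, on the other side of the nitrogen, carries the formyl group, whose carbon is C2 and whose oxygen is O7.

Now the product, `O[CH:8]=[CH:1]N[CH:5]=[CH:2][OH:7]`. The ring is open, and the nitrogen still joins C1 and C5. C8-C5 breaks. C1-H1 breaks. O7-H1 forms. C8-C1 rises to a double bond, C5-C2 rises to a double bond, and C2-O7 drops to a single bond. If we trace H1, C1, C8, C5, C2 and O7 with the pen, we go round a ring of six atoms, and that is the ring of the reacting atoms at the transition state.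

What would one say from the drawing alone? The forecaster reasoned that C8-C5 was the weakest bond of the array, so it expected this bond to stretch first. The hydrogen transfer was expected to come afterwards. The forecaster pictured all of this passing through a single saddle point. It reasoned that opening the small ring and the polarisation of the array by the hydroxyl group, the nitrogen and the formyl group would bring the barrier down. The forecaster judged that the saddle point would sit midway, since cleavage should be advanced there while the hydrogen should still be in flight.

Before we walk the path, two conventions. For the energies, barriers are counted from the minimum at the reactant end of the path; unless something else is named they are given in electronic energy, in the gas phase, at B3LYP-D3(BJ)/def2-SVP. For the bonds, by bond order is meant the Wiberg bond order in the IAO basis, by charge the IAO charge.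

We start on the reactant side and look at the ring bond and at the two bonds to H1: at 25% of the stretch of the path in which the bonds change the electronic energy at B3LYP-D3(BJ)/def2-SVP in the gas phase is 29.4 kcal/mol above the minimum at the reactant end of the path, with O7-H1 at 2.30 Å (bond order 0.01), C1-H1 at 1.11 Å (0.91), C8-C5 at 2.13 Å (0.63).

Next we want the top of the profile, with the same three bonds in view. In the calculation, the transition state lies at 79% of the stretch of the path in which the bonds change. There we keep an eye on where H1 stands between its carbon and the oxygen: at 79% of the stretch of the path in which the bonds change the electronic energy at B3LYP-D3(BJ)/def2-SVP in the gas phase is 47.0 kcal/mol above the minimum at the reactant end of the path, with O7-H1 at 1.62 Å (bond order 0.18), C1-H1 at 1.19 Å (0.69), C8-C5 at 2.67 Å (0.20).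

How do the two bonds to H1 relate to one another? Along the path C1-H1 and O7-H1 change together. And the ring bond against the bond from carbon to hydrogen: the blind forecast that C8-C5 would change before C1-H1 along the path holds: along the path C8-C5 changes before C1-H1.

Does the profile show any division into parts? The forecast that the path would run in one stage holds: along the path the bonds change in one stage. On the place of the saddle point, the forecast that the transition state would be central holds: judged by how far the bond changes have come, the transition state is central.

That leaves the height. The profile we have just walked has a barrier in electronic energy above the minimum at the reactant end of the path at B3LYP-D3(BJ)/def2-SVP in the gas phase that comes to 47.0 kcal/mol. Single points on the same geometries yield a barrier in electronic energy above the minimum at the reactant end of the path at ωB97M-V/def2-TZVP//B3LYP-D3(BJ)/def2-SVP in the gas phase that comes to 55.4 kcal/mol. As to the height, the blind forecast of 31.0 kcal/mol for the barrier in electronic energy above the minimum at the reactant end of the path at B3LYP-D3(BJ)/def2-SVP in the gas phase lies 16.0 kcal/mol under the calculated value.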